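Start with what is drawn. The reactant `N#[C:4][N:1](N)[NH:3][CH:7]=O` is a chain of three nitrogens. The middle one, N1, carries a cyano group through its carbon C4, an amino group, and the neighbouring nitrogen N3. N3 bears one hydrogen and a formyl group, whose carbon is C7. So C4 and C7 hang on adjacent nitrogens, with N1 and N3 between them. The products are `N#[C:4][CH:7]=O` and `[H]/[N:3]=[N:1]\N`. To get there, N1-C4 breaks, N3-C7 breaks, and C7-C4 forms. N1-N3 rises to a double bond in the nitrogen fragment that is left. The four reacting atoms C4, N1, N3 and C7 make up a ring of four atoms at the transition state.

What would one expect from these structures alone? The forecaster reasoned that the cyano group could bridge from N1 to C7 through its linear pi system. It reasoned that C7 is the electrophilic carbon of a carbonyl, so the cyano carbon should start bonding to it the way a cyanide adds to a carbonyl. The forecaster thought that the nitrogen chain would be pushed off C7 only once that carbon had become roughly tetrahedral. From this it expected C7-C4 to change ahead of N3-C7, and it expected a path in two stages, addition and then expulsion. The forecaster judged that the bridging cyano group and the stable products should ease the climb. It guessed a transition state midway between the two ends.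

Now the path itself, and two conventions are needed to read it. For the energies: unless something else is named, an energy here is an electronic energy at B3LYP-D3(BJ)/def2-SVP in the gas phase, and a barrier is counted from the minimum at the reactant end of the path. For the bonding: charges are IAO charges and bond orders are Wiberg bond orders in the IAO basis.

The place to look at the start is the gap between the two carbons and the state of the two bonds to nitrogen. 1% into the stretch of the path in which the bonds change, the electronic energy at B3LYP-D3(BJ)/def2-SVP in the gas phase stands at 20.4 kcal/mol above the minimum at the reactant end of the path; C7-C4 is 2.66 Å long (bond order 0.01), N1-C4 is 1.36 Å long (1.13), N3-C7 is 1.45 Å long (1.00).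

The next thing to watch is the cyano carbon, caught between N1 and C7, and the formyl carbon's link to N3 beside it. 50% into that stretch the energy stands at 71.9 kcal/mol; C7-C4 is 1.99 Å long (bond order 0.36), N1-C4 is 1.94 Å long (0.46), N3-C7 is 1.48 Å long (0.91).

Where does the top of the hill lie? In the calculation, the transition state lies at 54% of the stretch of the path in which the bonds change. Its position: the blind forecast that the transition state would be central holds: judged by how far the bond changes have come, the transition state is central.

How do the two breaking bonds compare along the way? The computed bond orders show that along the path N3-C7 lags behind N1-C4. For the bond that ties the formyl carbon to the chain, N3-C7 reaches half of its change at 80% of the stretch of the path in which the bonds change. As for the new carbon-carbon bond against the formyl carbon's departure, the blind forecast that C7-C4 would change before N3-C7 along the path holds: along the path C7-C4 changes before N3-C7. The forecast that the path would run in two stages does not hold: the path has a single stage.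

That leaves the height of the hill. The path tops out with a 72.7 kcal/mol barrier in electronic energy above the minimum at the reactant end of the path at B3LYP-D3(BJ)/def2-SVP in the gas phase. A single-point energy on the same geometries yields a 72.2 kcal/mol barrier in electronic energy above the minimum at the reactant end of the path at ωB97M-V/def2-TZVP//B3LYP-D3(BJ)/def2-SVP in the gas phase. On the height, the blind forecast of 42.0 kcal/mol for the barrier in electronic energy above the minimum at the reactant end of the path at B3LYP-D3(BJ)/def2-SVP in the gas phase came out 30.7 kcal/mol too low.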